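`CCC[C:6]#[N+:3][S-:2].c1ccc([C:7]#[CH:4])nc1>>CCC[c:6]1[n:3][s:2][cH:4][c:7]1-c1ccccn1`

`COC(=O)C[C:6]#[N+:3][S-:2].c1ccc([C:7]#[CH:4])nc1>>COC(=O)C[c:6]1[n:3][s:2][cH:4][c:7]1-c1ccccn1`

The two reactions drawn here belong to one class: read from left to right, each is a 1,3-dipolar cycloaddition of a nitrile sulfide to an alkyne.

Common to both reactions is the alkyne, a pyridine ring carrying an ethynyl group on the ring carbon next to its nitrogen. The internal alkyne carbon, C7, bears the pyridine ring, and the terminal carbon, C4, bears a hydrogen. Common too is the reacting chain of the nitrile sulfide: C6 is triply bonded to N3, which carries the formal positive charge, and N3 is singly bonded to S2, which carries the formal negative charge. In the propyl member and the (methoxycarbonyl)methyl member alike, two bonds form, C6-C7 and S2-C4, and no bond is drawn as breaking. The triple bonds C6-N3 and C7-C4 of the reactants stand as ring bonds in the products. The one group that is changed sits directly on C6, an atom of the new bond C6-C7. In the propyl member it is a straight chain of three carbons; in the (methoxycarbonyl)methyl member it is a methylene carbon carrying a methyl ester. The pyridine ring stays on C7, next to C6 in the product, and the hydrogen stays on C4, next to S2. Each product is an isothiazole, a five-membered ring of three carbons, one nitrogen and one sulfur.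

The zero of both barriers is the separated molecules; the energies at both levels rest on the geometries optimised at B3LYP-D3(BJ)/def2-SVP; at 1.0 kcal/mol or less a gap counts as too close to call; the kind of energy and the medium stay the same throughout: electronic energy, in the gas phase. For the propyl member the barrier at M06-2X/def2-TZVP is 9.4 kcal/mol, for the (methoxycarbonyl)methyl member it is 6.8 kcal/mol: the two lie 2.6 kcal/mol apart, and the (methoxycarbonyl)methyl member has the lower barrier. The barriers at ωB97M-V/def2-TZVP are 7.6 kcal/mol for the propyl member and 4.9 kcal/mol for the (methoxycarbonyl)methyl member; the (methoxycarbonyl)methyl member's is the lower by 2.7 kcal/mol. Set against M06-2X/def2-TZVP, ωB97M-V/def2-TZVP moves the propyl member's barrier by -1.8 kcal/mol and the (methoxycarbonyl)methyl member's by -1.9 kcal/mol: the gap (the (methoxycarbonyl)methyl member's barrier less the propyl member's) goes from -2.6 kcal/mol to -2.7 kcal/mol and so moves by 0.1 kcal/mol. Taking the counted pairs of the class together, 363 pairs of 281 reactions, the sizes of the moves have these medians: 1.9 kcal/mol for a barrier, 0.1 kcal/mol for a gap; for eight of ten gaps the move is 0.4 kcal/mol or less; of the 131 pairs whose gap is called at M06-2X/def2-TZVP, the order at ωB97M-V/def2-TZVP is the same in 108, the reverse in none and too close to call in 23; this pair is among those counted. With a further pair of the class in view, the gap at M06-2X/def2-TZVP carries over to ωB97M-V/def2-TZVP as it is, within 0.4 kcal/mol in eight cases of ten; against a gap's 0.1 kcal/mol, a barrier's own median move is 1.9 kcal/mol: twice as much or more; these numbers are on the change of level alone, not on how true either level is. With 0.1 kcal/mol, the move of this pair's gap lies within the allowance of 0.4 kcal/mol; the (methoxycarbonyl)methyl member has the lower barrier at M06-2X/def2-TZVP and at ωB97M-V/def2-TZVP alike: the order holds.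

How often such an estimate holds was counted on some computed cases of the class; for further cases it may hold less often.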